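I read the structures before anything else. In `C/[N:5]=[N+:8](\C)[N-:2]C(C)=O` the three nitrogens form a chain: N2 carries the acetyl group, N8 in the centre carries a methyl group, and N5 at the other end carries a methyl group too. That chain meets one of two alkenes, `[CH2:3]=[CH:7]C(=O)OC` or `[CH2:3]=[CH:7]C`. In both, C3 is the methylene end of the double bond and C7 is the other end. The one change is the group on C7: methoxycarbonyl in one reaction, methyl in the other.

Now the bonds. N5-C7 forms and N2-C3 forms. N5-N8 drops to a single bond, and C7-C3 drops to a single bond. The product `COC(=O)[C@H:7]1[CH2:3][N:2](C(C)=O)[N:8](C)[N:5]1C` has a five-membered ring. C7 gains a bond. The varied group sits directly on a reacting atom.

I have three questions. What does the group do to the barrier? How far has each new bond come at each transition state? Where does the charge sit on the reacting atoms?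

The barrier comes first, and I need a convention for it. The level is ωB97M-V/def2-TZVP//B3LYP-D3(BJ)/def2-SVP in the gas phase and the energies are given in electronic energy, unless something else is named; a barrier is counted from the separated molecules. In the calculation, from the methyl member to the methoxycarbonyl member the barrier in electronic energy above the separated molecules at ωB97M-V/def2-TZVP//B3LYP-D3(BJ)/def2-SVP in the gas phase goes down by 11.3 kcal/mol, from 15.3 kcal/mol to 4.0 kcal/mol. I also look at the method that made the geometries, where the barrier in electronic energy above the separated molecules at B3LYP-D3(BJ)/def2-SVP in the gas phase for the methoxycarbonyl member, -3.6 kcal/mol, is lower than that for the methyl member, 7.7 kcal/mol.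

Now I turn to the transition states. The methoxycarbonyl member has an endo, s-cis one, and the methyl member has an endo one. By bond order is meant the Wiberg bond order in the IAO basis, by charge the IAO charge, at B3LYP-D3(BJ)/def2-SVP. As for position on the path, the transition state is early in both members.

The group stands on C7. The bond to ask about is N5-C7, and I set N2-C3 beside it. I take the methyl member here: at the transition state of the methyl member, N2-C3 and N5-C7 are about equally far along. I turn to the other member: N2-C3 is further along than N5-C7 at the transition state of the methoxycarbonyl member. How evenly do the two bonds change? Computed, the synchronicity at the transition state of the methyl member, 0.98, is larger than that at the transition state of the methoxycarbonyl member, 0.67. I note one shared finding: the two members are about the same in the mean share of their change in bond order that the two forming bonds have made and the charge on N2, all at the transition state.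

Where does the step end? In the calculation, the reaction energy in electronic energy between the separate, relaxed molecules of the two sides at ωB97M-V/def2-TZVP//B3LYP-D3(BJ)/def2-SVP in the gas phase for the methoxycarbonyl member, -49.3 kcal/mol, is lower than that for the methyl member, -47.0 kcal/mol.

I go back to the transition states and to the charges, atom by atom. I begin on the carbon that carries the group, where the charge on C7 at the transition state of the methyl member, -0.13 e, is more positive than that at the transition state of the methoxycarbonyl member, -0.24 e. At the other end of that forming bond, the charge on N5 at the transition state of the methyl member, -0.19 e, is more negative than that at the transition state of the methoxycarbonyl member, -0.15 e. I finish at the methylene end, where the charge on C3 at the transition state of the methyl member, -0.23 e, is more negative than that at the transition state of the methoxycarbonyl member, -0.18 e.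

Does the charge on C3 go along with the barrier here?

In this pair the lower barrier in electronic energy above the separated molecules at ωB97M-V/def2-TZVP//B3LYP-D3(BJ)/def2-SVP in the gas phase goes with the less negative charge on C3 at the transition state.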